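What sits on the reacting atoms of `C[S@@:2]([CH2:1][CH3:9])=[N:8]S(=O)(=O)C(F)(F)F>>[CH2:9]=[CH2:1].C[S:2][NH:8]S(=O)(=O)C(F)(F)F`? Sulfur S2 carries a methyl group and an ethyl group, bound through C1, with H9 on the far carbon C9. N8 is double-bonded to S2 and bears the trifluoromethylsulfonyl group. What must change? The H9-N8 bond forms, while H9-C9 and C1-S2 break, S2-N8 drops to a single bond, and C9-C1 rises to a double bond. The step drawn here, read from left to right, is a syn elimination of a sulfilimine over five centres, the nitrogen taking the beta hydrogen, giving an alkene and a sulfenamide.

What should these groups do to the height of the climb? The forecaster reasoned that the trifluoromethylsulfonyl group would pull electron density from N8 and make it a poorer proton acceptor, which should raise the barrier. The long polarized sulfur-nitrogen bond should help the other way. A plain primary hydrogen and unsubstituted ethylene should give the transition state no extra help. And the balance of bonds? The forecaster thought the strong nitrogen-hydrogen bond and the weak sulfur-nitrogen bond would help. It reasoned that the new pi bond would be worth less than the sigma bond lost, and that the electronic energy should sit uphill.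

Before any number, what exactly is being counted? The level is ωB97M-V/def2-TZVP//B3LYP-D3(BJ)/def2-SVP in the gas phase, the energies are given in electronic energy and a barrier is counted from the reactant at its lowest located minimum, unless something else is named. How high, then, is the saddle point? The calculation puts it at a 37.0 kcal/mol barrier above the reactant at its lowest located minimum, in electronic energy at ωB97M-V/def2-TZVP//B3LYP-D3(BJ)/def2-SVP in the gas phase. The blind forecast of 28.0 kcal/mol for the barrier in electronic energy above the reactant at its lowest located minimum at ωB97M-V/def2-TZVP//B3LYP-D3(BJ)/def2-SVP in the gas phase came out 9.0 kcal/mol too low.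

Is the bare electronic energy the only figure worth asking for? The next kind of energy brings a 33.3 kcal/mol barrier above the reactant at its lowest located minimum, in electronic energy with zero-point energy at ωB97M-V/def2-TZVP//B3LYP-D3(BJ)/def2-SVP in the gas phase. One rung on stands a 33.1 kcal/mol barrier above the reactant at its lowest located minimum, in enthalpy at ωB97M-V/def2-TZVP//B3LYP-D3(BJ)/def2-SVP in the gas phase. Then comes a 33.5 kcal/mol barrier above the reactant at its lowest located minimum, in free energy (harmonic, 1 atm) at ωB97M-V/def2-TZVP//B3LYP-D3(BJ)/def2-SVP in the gas phase. What of the soft vibrations? Their treatment brings a 33.4 kcal/mol barrier above the reactant at its lowest located minimum, in free energy (low modes after Grimme, 1 atm) at ωB97M-V/def2-TZVP//B3LYP-D3(BJ)/def2-SVP in the gas phase. A standard state is the reference pressure of a gas, or the reference concentration of a dissolved species, to which a free energy is referred. Changing that reference brings a 33.5 kcal/mol barrier above the reactant at its lowest located minimum, in free energy (harmonic, 1 M) at ωB97M-V/def2-TZVP//B3LYP-D3(BJ)/def2-SVP in the gas phase, and with the soft vibrations treated as before there is a 33.4 kcal/mol barrier above the reactant at its lowest located minimum, in free energy (low modes after Grimme, 1 M) at ωB97M-V/def2-TZVP//B3LYP-D3(BJ)/def2-SVP in the gas phase.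

Does the figure depend on the method applied to the same geometries? The barrier in electronic energy above the reactant at its lowest located minimum in the gas phase, always with the saddle point and the minima on both sides as optimised at B3LYP-D3(BJ)/def2-SVP, comes to 24.7 kcal/mol at B3LYP-D3(BJ)/def2-SVP, 30.5 kcal/mol at B3LYP-D3(BJ)/def2-TZVP, 27.0 kcal/mol at PBE0-D3(BJ)/def2-SVP, 29.7 kcal/mol at ωB97X-D/def2-SVP and 37.0 kcal/mol at ωB97M-V/def2-TZVP. Step by step, from B3LYP-D3(BJ)/def2-SVP to B3LYP-D3(BJ)/def2-TZVP//B3LYP-D3(BJ)/def2-SVP the barrier, counted from the reactant at its lowest located minimum, rises by 5.8 kcal/mol; both barriers are in electronic energy in the gas phase. Next, from B3LYP-D3(BJ)/def2-SVP to PBE0-D3(BJ)/def2-SVP//B3LYP-D3(BJ)/def2-SVP the barrier, counted from the reactant at its lowest located minimum, rises by 2.3 kcal/mol; both barriers are in electronic energy in the gas phase. Then, from B3LYP-D3(BJ)/def2-SVP to ωB97X-D/def2-SVP//B3LYP-D3(BJ)/def2-SVP the barrier, counted from the reactant at its lowest located minimum, rises by 5.0 kcal/mol; both barriers are in electronic energy in the gas phase.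

And what does a surrounding continuum do? Going from the gas phase to a conductor-like polarizable continuum model of toluene at B3LYP-D3(BJ)/def2-SVP, in electronic energy, raises the barrier, counted from the reactant at its lowest located minimum, by 2.9 kcal/mol. Alongside it, going from the gas phase to the SMD (solvation model based on density) continuum model of toluene at B3LYP-D3(BJ)/def2-SVP, in electronic energy, raises the barrier, counted from the reactant at its lowest located minimum, by 2.1 kcal/mol. Next, going from the gas phase to a conductor-like polarizable continuum model of acetonitrile at B3LYP-D3(BJ)/def2-SVP, in electronic energy, raises the barrier, counted from the reactant at its lowest located minimum, by 5.4 kcal/mol. Then, going from the gas phase to the SMD (solvation model based on density) continuum model of acetonitrile at B3LYP-D3(BJ)/def2-SVP, in electronic energy, raises the barrier, counted from the reactant at its lowest located minimum, by 5.0 kcal/mol.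

Where does the step lead? The path closes on a reaction energy that comes to 4.9 kcal/mol between the minima at the two ends of the path, in electronic energy at ωB97M-V/def2-TZVP//B3LYP-D3(BJ)/def2-SVP in the gas phase. The same path also carries a reaction energy that comes to -3.7 kcal/mol between the minima at the two ends of the path, in electronic energy at B3LYP-D3(BJ)/def2-SVP in the gas phase. The calculation also has a reaction energy that comes to 11.0 kcal/mol between the separate, relaxed molecules of the two sides, in electronic energy at ωB97M-V/def2-TZVP//B3LYP-D3(BJ)/def2-SVP in the gas phase. The blind forecast of 6.0 kcal/mol for the reaction energy in electronic energy between the separate, relaxed molecules of the two sides at ωB97M-V/def2-TZVP//B3LYP-D3(BJ)/def2-SVP in the gas phase came out 5.0 kcal/mol too low.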